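`CS[C:1](=[S:5])[O:4][C@@H:8](C(N)=O)[CH3:2]`

Which ring of atoms holds the bonds that change? At the saddle point of this step the reacting atoms form a ring of six: H2, C2, C8, O4, C1 and S5, in the reaction `CS[C:1](=[S:5])[O:4][C@@H:8](C(N)=O)[CH3:2]>>CS[C:1]([SH:5])=[O:4].NC(=O)[CH:8]=[CH2:2]`.

The step drawn here, read from left to right, is a Chugaev elimination.

What does the starting molecule carry at these atoms? The reactant `CS[C:1](=[S:5])[O:4][C@H:8]([CH3:2])C(N)=O` is one molecule, and as drawn its six reacting atoms stand in an open chain that runs from S5 through C1, O4, C8 and C2 to H2. C1 bears three groups: the doubly bound sulfur S5, a methylthio group and the oxygen O4. O4 links C1 to C8. C8 is a stereocentre as drawn, and it bears one hydrogen, a primary amide group, O4 and the methyl carbon C2. H2 is one of the three hydrogens on C2.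

Which bonds are lost? Two bonds break: H2-C2 and C8-O4. The first of these takes a hydrogen from the methyl carbon, and the second cuts the reactant into two pieces.

Which bond is new, and which bonds change their order? One bond forms, H2-S5, and it joins the two ends of the chain. C2-C8 rises to a double bond, O4-C1 rises to a double bond, and C1-S5 drops to a single bond. The methylthio group on C1 and the amide group on C8 keep their bonds to those atoms.

What stands on the product side? There are two molecules. In `CS[C:1](=[O:4])[SH:5]`, C1 now bears a carbonyl oxygen and a thiol sulfur. In `[CH2:2]=[CH:8]C(N)=O`, C8 now bears a new alkene link to C2, a methylene end, and the stereocentre of the reactant is gone.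

B3LYP-D3(BJ)/def2-SVP for energies, geometries and harmonic frequencies alike, an ideal gas at 298.15 K and 1 atm; in this class one molecule passes through the saddle point, and barriers count from the reactant at its lowest located minimum.

Added here are the changes in zero-point energy and thermal enthalpy and the entropy term, which is minus the temperature times the change in entropy.

In electronic energy 37.7 kcal/mol, in free energy 33.4 kcal/mol: this reaction's correction comes to -4.3 kcal/mol.

By itself the entropy term is -0.3 kcal/mol: on one molecule's way to the saddle point, translation and nearly all rotation stay as they were.

109 reactions counted for the class: a median correction of -4.8 kcal/mol, four in five between -5.9 kcal/mol and -3.2 kcal/mol; here it lies inside that range.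

A margin of 1.6 kcal/mol around the electronic barrier less 4.8 kcal/mol took in at least four in five of these reactions: keep it for a further reaction.

Here: 32.9 kcal/mol with the median correction, 33.4 kcal/mol by the calculation: 0.5 kcal/mol apart, inside the margin.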